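`c1cncc(-c2ccc[n:9][c:5]2[N:4]=[N+:3]=[N-:1])c1`

The azide group sits on C5, a carbon of a six-membered ring with one nitrogen in it. On one side of C5 stands the ring nitrogen N9, and on the other side stands the carbon that carries a second six-membered ring, also with one nitrogen, which is attached through a ring carbon with one carbon between it and that ring's own nitrogen. The reaction as drawn is `c1cncc(-c2ccc[n:9][c:5]2[N:4]=[N+:3]=[N-:1])c1>>c1cncc(-c2ccc[n:9]3[n:1][n:3][n:4][c:5]23)c1`. Reading along the azide, N4 is the nitrogen bonded to C5, N3 is the middle nitrogen with the formal plus charge, and N1 is the end nitrogen with the formal minus charge. Now trace the path from N1 back to N9 through the chain and the ring: N1 to N3, N3 to N4, N4 to C5, C5 to N9, four bonds in all. Joining the two ends of that path closes a five-membered ring. The product side shows exactly that: a ring of four nitrogens and one carbon, a tetrazole, fused onto the six-membered ring along the bond between the ring nitrogen and its neighbouring carbon. The drawn product carries no formal charges. Nothing leaves and nothing comes in: the atoms on the left are the atoms on the right, so this is a ring closure within one molecule. One new bond forms, N9-N1, and no bond breaks. The second six-membered ring stays on the same carbon next to C5, and its nitrogen takes no part in the bond changes. How high is the pass from the azide to the tetrazole?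

Each number in a solvent rests on single points at the gas-phase geometries, in electronic energy at B3LYP-D3(BJ)/def2-SVP, and is set against the gas phase; the barrier is counted from the minimum at the reactant end of the path; up to 0.5 kcal/mol counts as about the same. For this ring closure the calculation finds a barrier of 19.3 kcal/mol in the gas phase. Acetonitrile lowers the barrier by 0.6 kcal/mol in the conductor-like model and lowers it by 1.3 kcal/mol in SMD. Toluene lowers the barrier by 0.3 kcal/mol in the conductor-like model and lowers it by 0.9 kcal/mol in SMD: the first counts as about the same as in the gas phase. In the conductor-like model the barrier comes out about the same in acetonitrile and in toluene: 0.3 kcal/mol apart. The charges are IAO charges. The labelled atoms are the ring nitrogen N9, the ring carbon C5 and the azide nitrogens N4, N3 and N1; at them N9-N1 forms, and C5-N4 and N3-N1 change their bond order. At the transition state the labelled atoms bear 0.33 e less charge, signs aside, than at the reactant end of the path. In every 100 steps computed alike whose labelled atoms bear over 0.10 e less charge, signs aside, at the transition state, acetonitrile in the conductor-like model lowers the barrier in 31, raises it in 32 and leaves it about the same in 37: this step belongs to the 31 with the lower barrier; in SMD acetonitrile lowers this step's barrier.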